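`N#C/[CH:9]=[CH:3]\[CH:6]=[CH2:1].N#C[C:7]#[C:8]C#N`

The bonds to make are C1-C7 and C9-C8, and the cyano member shows both in one drawing: `N#C/[CH:9]=[CH:3]\[CH:6]=[CH2:1].N#C[C:7]#[C:8]C#N>>N#C[C@@H:9]1[CH:3]=[CH:6][CH2:1][C:7](C#N)=[C:8]1C#N`. All four members run through this same change. The open diene chain of C1, C6, C3 and C9 meets the two middle carbons of the alkyne, C7 and C8, with one new bond at each end of the chain. No atom leaves, and the drawing shows no single bond breaking. Within the chain, C1-C6 drops to a single bond, C3-C9 drops to a single bond, and C6-C3 rises to a double bond. On the alkyne side, C7-C8 goes from a triple bond to a double bond.

The atoms C3 and C6 gain no new neighbour, whereas C1 and C9 each take on one new carbon. C1 starts as a methylene end and finishes as a methylene in the ring. C9 starts as a double-bonded carbon with one hydrogen and one group, and finishes as a ring carbon with four single bonds. The product is a ring of six carbons, with a double bond at C6-C3, a double bond at C7-C8, and a cyano group on each of C7 and C8. At the transition state, the reacting atoms form a ring of six atoms in all four members.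

What differs from member to member is one group, the one on C9. The partner is the same throughout, `N#C[C:7]#[C:8]C#N`, and C1 stays a bare methylene end in every diene. The varied group therefore sits directly on a carbon that takes up one of the new bonds, three bonds along the chain from C1. In the product, C9 is bonded to both C3 and C8, and C8 carries a cyano group of its own. The cyano member starts from `C=C/C=C\C#N`, the methoxy member from `C=C/C=C\OC`, the chloro member from `C=C/C=C\Cl`, and the acetoxy member from `C=C/C=C\OC(C)=O`.

As drawn, the members fall into three groups by the atom attached to C9: carbon in the cyano member, chlorine in the chloro member, and oxygen in the methoxy and acetoxy members. The two oxygen cases part at the next atom. The oxygen of the methoxy member carries a methyl group, and the oxygen of the acetoxy member carries a carbonyl carbon with its own methyl group.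

For someone choosing a diene, the questions are plain. How high is the climb for each group on C9? Do the two oxygen cases stand side by side in that climb? What else changes from member to member along with it? What do the two new bonds look like at the transition state?

Before any energy, one convention: unless the sentence names something else, read every energy as electronic energy at ωB97M-V/def2-TZVP on geometries from B3LYP-D3(BJ)/def2-SVP in the gas phase and every barrier as measured from the separated molecules. In the calculation, in rising order of the barrier in electronic energy above the separated molecules at ωB97M-V/def2-TZVP//B3LYP-D3(BJ)/def2-SVP in the gas phase: the methoxy member, 14.5 kcal/mol; the acetoxy member, 19.0 kcal/mol; the cyano member, 22.1 kcal/mol, and the chloro member, 22.2 kcal/mol, about the same. The four members span a range of 7.7 kcal/mol between the lowest and the highest value of the barrier in electronic energy above the separated molecules at ωB97M-V/def2-TZVP//B3LYP-D3(BJ)/def2-SVP in the gas phase in the series.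

One number to hold beside the climb is the energy of the whole step, from the diene and the alkyne to the ring. Computed for the same four, in rising order of the reaction energy in electronic energy between the separate, relaxed molecules of the two sides at ωB97M-V/def2-TZVP//B3LYP-D3(BJ)/def2-SVP in the gas phase: the acetoxy member, -68.8 kcal/mol, and the chloro member, -68.0 kcal/mol, about the same; the methoxy member, -66.2 kcal/mol; the cyano member, -61.7 kcal/mol. Does the reaction energy go along with the barrier here?

Among the four members, in two of the four pairs that differ in both, the lower barrier in electronic energy above the separated molecules at ωB97M-V/def2-TZVP//B3LYP-D3(BJ)/def2-SVP in the gas phase goes with the lower reaction energy between the separate, relaxed molecules of the two sides, in the other two with the higher: the two do not go one way together; in one further pair the barrier differs though the reaction energy does not.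

Next come the distances across the two forming bonds at the saddle point. Take C9-C8 alone, the bond at the carbon that carries the varied group. In rising order of the length of C9-C8 at the transition state: the chloro member, 2.37 Å, and the acetoxy member, 2.39 Å, about the same; the cyano member, 2.43 Å; the methoxy member, 2.50 Å.

Now set each member's two distances against each other, starting with the methoxy and cyano members. C9-C8 at the transition state of the methoxy member, 2.50 Å, is longer than C1-C7, 2.15 Å, and C9-C8 at the transition state of the cyano member, 2.43 Å, is longer than C1-C7, 2.18 Å. For the chloro and acetoxy members, C1-C7 at the transition state of the chloro member, 2.22 Å, is shorter than C9-C8, 2.37 Å, and C1-C7 at the transition state of the acetoxy member, 2.20 Å, is shorter than C9-C8, 2.39 Å.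

For the bonds themselves there is a second measure, and by bond order is meant the Wiberg bond order in the IAO basis, at B3LYP-D3(BJ)/def2-SVP. How far have the two forming bonds come at the saddle point? The transition state is early in all four members. For the two oxygen cases, on average the two forming bonds stand at 28% of their change in bond order at the transition state of the methoxy member, and on average the two forming bonds stand at 29% of their change in bond order at the transition state of the acetoxy member. For the other two, on average the two forming bonds stand at 28% of their change in bond order at the transition state of the chloro member, and on average the two forming bonds stand at 28% of their change in bond order at the transition state of the cyano member.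

One question remains: how evenly do the two new bonds change within each member? Across the four, in rising order of the synchronicity at the transition state: the methoxy member, 0.70; the acetoxy member, 0.83, and the cyano member, 0.83, about the same; the chloro member, 0.89.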